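In the reaction `CC(=O)[N-:4][N+:5](C)=[CH2:7].CO/[CH:6]=[CH:8]/C>>CO[C@@H:6]1[CH2:7][N:5](C)[N:4](C(C)=O)[C@H:8]1C`, an acetyl group sits on N4 and a methyl group on N5, C7 is a methylene end with two hydrogens, a methoxy group sits on C6, and a methyl group sits on C8. As drawn, from left to right, this step is a 1,3-dipolar cycloaddition of an azomethine imine to an alkene.

The azomethine imine is an open chain of three reacting atoms: C7, N5 and N4. N5 carries a formal positive charge and is double-bonded to C7, and it also bears its methyl group. N4 carries a formal negative charge and is singly bonded to N5. The carbonyl carbon of the acetyl group is the direct neighbour of N4, so the negatively charged end of the chain stands next to a carbonyl group. The methylene end at the other side of the chain has no substituent beyond its two hydrogens. The alkene holds the other two reacting atoms, C6 and C8, each with one hydrogen. The oxygen of the methoxy group is the direct neighbour of C6, and the carbon of the methyl group is the direct neighbour of C8. As drawn, the methoxy group and the methyl group stand trans across the double bond.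

Comparing the two sides of the reaction gives the bonds that change. Two bonds form: C7-C6 forms between the methylene end and the carbon bearing the methoxy group, and N4-C8 forms between the acetylated nitrogen and the carbon bearing the methyl group. No bond breaks in full. C7-N5 drops to a single bond, and C6-C8 drops to a single bond. The nitrogen-nitrogen bond is drawn single on both sides. The formal charges are gone from the product, where N4 and N5 are both drawn neutral.

The product is a saturated ring of five atoms, three carbons and two adjacent nitrogens. Its ring runs through C6, C7, N5, N4 and C8, and then closes back to C6. All four groups stay where they started: the acetyl group on N4, the methyl groups on N5 and C8, and the methoxy group on C6. C6 and C8 are drawn as stereocentres, each with a defined configuration and one hydrogen. The transition state of the step has the endo shape. Endo and exo go by the alkene's methyl group here, and not by its ether group. How far have C7-C6 and N4-C8 come at this saddle point?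

Energies are electronic, at B3LYP-D3(BJ)/def2-SVP in the gas phase, counted from the complex of the two partners; how far a bond has come means the share made of its change in Wiberg bond order between the path's two ends. The step has a barrier of 16.5 kcal/mol and a reaction energy of -35.7 kcal/mol. At the saddle point C7-C6 measures 2.15 Å (bond order 0.41) and N4-C8 measures 2.22 Å (bond order 0.31). The 120 steps of its class, computed alike, have a median of 31% for how far the two forming bonds have come at the saddle point, and eight of ten lie between 27% and 34%; here it is 37% on the mean: this step lies over the upper end of that span. Halved at the median of their reaction energies, -37.5 kcal/mol, these steps show a median of 31% at the saddle points of the more downhill half and of 32% in the other half: in this class the two halves do not part clearly; this step is of the less downhill half. Three classes computed alike, in the order of their median reaction energies, each with that median and with the median of how far the bonds have come at its saddle points: this step's class, 120 steps: -37.5 kcal/mol, 31%; a [2+2] cycloaddition of a ketene with a carbonyl compound to a beta-lactone, 342 steps: -30.7 kcal/mol, 34%; a loss of carbon monoxide from a furan-2,3-dione to an alpha-oxoketene, 158 steps: +18.8 kcal/mol, 69%.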